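`COc1ccc([C:6]2=[CH:1][S:8][C@@H:9]2C)cc1>>COc1ccc(/[C:6]([CH:1]=[S:8])=[CH:9]\C)cc1`

`C[Si](C)(C)C[C:6]1=[CH:1][S:8][C@H:9]1C>>C[Si](C)(C)C/[C:6](=[CH:9]\C)[CH:1]=[S:8]`

One class holds both reactions shown: taken from left to right as drawn, either one is a four-electron ring opening of a 2H-thiete.

One group is swapped between the two drawings: the 4-methoxyphenyl member has a 4-methoxyphenyl group on C6, and the (trimethylsilyl)methyl member has a (trimethylsilyl)methyl group there. On the left-hand side of each reaction I see a four-membered ring of one sulfur and three carbons, with a methyl group on the ring carbon next to sulfur that has no double bond. In that ring, C1 is double-bonded to C6, and S8 is joined to both C1 and C9. On the right-hand side the ring is gone, and each product is an open chain with a carbon-sulfur double bond at one end. S8-C9 breaks. S8-C1 rises to a double bond, C6-C9 rises to a double bond, and C1-C6 drops to a single bond. The changed group sits directly on C6 on both sides, and C6 is an atom whose bonds change. In the 4-methoxyphenyl member a benzene ring carbon is the point of attachment, with the methoxy group para to it. In the (trimethylsilyl)methyl member a methylene joins C6 to silicon.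

A difference of 1.0 kcal/mol or less is too close to call; above that, the lower reaction energy is the more negative or less positive one; the reaction energies compared come from the single level B3LYP-D3(BJ)/def2-SVP, for the gas phase; a reaction energy is, for both members, the difference between the reactant and the product, each at its lowest located minimum, left-hand side subtracted from right-hand side; structures are not part of the comparison: reactants and products are those of B3LYP-D3(BJ)/def2-SVP, and so are the harmonic frequencies; in the free energies the temperature is 298.15 K and each molecule is an ideal gas at 1 atm.

For the reaction energy in electronic energy the calculation returns -4.3 kcal/mol for the 4-methoxyphenyl member and -10.9 kcal/mol for the (trimethylsilyl)methyl member; the two differ by 6.6 kcal/mol, with the (trimethylsilyl)methyl member the lower.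

In free energy the 4-methoxyphenyl member shows a reaction energy of -5.4 kcal/mol, the (trimethylsilyl)methyl member one of -10.4 kcal/mol; the difference comes to 5.0 kcal/mol, and the lower value belongs to the (trimethylsilyl)methyl member.

The difference, the (trimethylsilyl)methyl member's reaction energy less the 4-methoxyphenyl member's, is itself a reaction energy: that of a formal exchange, the (trimethylsilyl)methyl member's reaction run forwards and the 4-methoxyphenyl member's run backwards.

The 4-methoxyphenyl member's reaction energy shifts by -1.1 kcal/mol between electronic energy and free energy; the (trimethylsilyl)methyl member's shifts by +0.5 kcal/mol; the difference was -6.6 kcal/mol and becomes -5.0 kcal/mol: a change of 1.6 kcal/mol.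

For 87 counted pairs from 82 reactions of the class, a pair's difference changes by a median of 0.3 kcal/mol, against 0.7 kcal/mol for a reaction energy alone, both as sizes; in eight pairs out of ten the change is 0.7 kcal/mol or less; 64 pairs can be ranked in electronic energy, and in free energy the ranking is unchanged in 63, reversed in none and lost, as too close, in 1; this pair is one of the pairs counted for the class.

Given a further pair from this class, the difference in free energy can be put equal to the one in electronic energy, a rule that is off by 0.7 kcal/mol or less eight times out of ten; the ranking is kept in 63 of 64 ranked pairs; one reaction energy alone shifts by 0.7 kcal/mol in the median, at least double the 0.3 kcal/mol of a difference; the accuracy of the harmonic treatment is not what these counts test.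

The rule, applied to this pair, misses by 1.6 kcal/mol, outside the 0.7 kcal/mol allowed; in electronic energy as in free energy, the lower reaction energy belongs to the (trimethylsilyl)methyl member.

How often such an estimate holds was counted on some computed cases of the class; for further cases it may hold less often.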